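In `C[Si:7](C)(C)[C@H:1]1[CH:4]=[CH:2][CH:9]=[C:6]1[N+](=O)[O-]` the trimethylsilyl group sits on C1, a ring carbon that also carries one hydrogen, and the neighbouring ring carbon C6 carries the nitro group. The ring of the reactant holds five carbon atoms and two double bonds. In this step silicon moves from C1 to C6: Si7-C6 forms and Si7-C1 breaks. C1-C4 rises to a double bond, C9-C2 rises to a double bond, C6-C9 drops to a single bond and C2-C4 drops to a single bond. The product `C[Si:7](C)(C)[C:6]1([N+](=O)[O-])[CH:1]=[CH:4][CH:2]=[CH:9]1` carries both the trimethylsilyl and the nitro group on C6.

The forecaster reasoned that the long carbon-silicon bond would bend readily into a geometry with silicon bridging C1 and C6. It reasoned that the nitro group on C6 should ease the shift by stabilising negative charge on the ring at the transition state. The forecaster argued that the nitro group would lose its conjugation with the two double bonds and that a quaternary C6 bearing both groups would add to the cost. The forecaster expected an uphill step on both counts.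

Energies are given in electronic energy at ωB97M-V/def2-TZVP//B3LYP-D3(BJ)/def2-SVP in the gas phase, unless something else is named, and a barrier is counted from the reactant at its lowest located minimum. For the saddle point of this silyl shift the calculation gives a barrier of 14.2 kcal/mol in electronic energy above the reactant at its lowest located minimum at ωB97M-V/def2-TZVP//B3LYP-D3(BJ)/def2-SVP in the gas phase. The blind forecast of 13.0 kcal/mol for the barrier in electronic energy above the reactant at its lowest located minimum at ωB97M-V/def2-TZVP//B3LYP-D3(BJ)/def2-SVP in the gas phase was 1.2 kcal/mol too low, which counts as a hit. The path itself offers a starting point of its own, for which the calculation has a barrier of 14.2 kcal/mol in electronic energy above the minimum at the reactant end of the path at ωB97M-V/def2-TZVP//B3LYP-D3(BJ)/def2-SVP in the gas phase.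

The level of theory is the next thing to vary. Keeping the structures of the saddle point and of the minima on both sides as B3LYP-D3(BJ)/def2-SVP gave them, the barrier in electronic energy above the reactant at its lowest located minimum in the gas phase is 15.8 kcal/mol at B3LYP-D3(BJ)/def2-SVP, 13.1 kcal/mol at M06-2X/def2-TZVP, 14.0 kcal/mol at PBE0-D3(BJ)/def2-SVP and 14.2 kcal/mol at ωB97M-V/def2-TZVP. Going from B3LYP-D3(BJ)/def2-SVP to M06-2X/def2-TZVP//B3LYP-D3(BJ)/def2-SVP, in electronic energy in the gas phase, lowers the barrier, counted from the reactant at its lowest located minimum, by 2.8 kcal/mol. In the same comparison, going from B3LYP-D3(BJ)/def2-SVP to PBE0-D3(BJ)/def2-SVP//B3LYP-D3(BJ)/def2-SVP, in electronic energy in the gas phase, lowers the barrier, counted from the reactant at its lowest located minimum, by 1.8 kcal/mol.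

The two ends of the step remain to be compared. For the shift from C1 to C6 the calculation has a 3.2 kcal/mol reaction energy in electronic energy between the separate, relaxed molecules of the two sides at ωB97M-V/def2-TZVP//B3LYP-D3(BJ)/def2-SVP in the gas phase. The blind forecast of 6.0 kcal/mol for the reaction energy in electronic energy between the separate, relaxed molecules of the two sides at ωB97M-V/def2-TZVP//B3LYP-D3(BJ)/def2-SVP in the gas phase was 2.8 kcal/mol too high.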